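`[Pd+:5](<-[P:6](C(C)C)(C(C)C)C(C)C)(<-[OH:3][B-:1]1(OCCO1)[c:4]1ccc(cc1)F)[c:2]1cc(C)c2c([C@@H](NC(=O)CO2)C(Nc2ccc([N+](=O)[O-])cc2)=O)c1>>[Pd:5](<-[OH:3][B:1]1OCCO1)([c:2]1cc(c2OCC(=O)N[C@H](c2c1)C(=O)Nc1ccc([N+](=O)[O-])cc1)C)(<-[P:6](C(C)C)(C(C)C)C(C)C)[c:4]1ccc(cc1)F`

Coordinates and energies were obtained with OrbMol v2, a neural network potential.

Start at the nitro group and walk inward. The nitrophenyl ring carries an amide nitrogen, the amide carbonyl sits on the stereocentre of a fused lactam ring, and that ring shares an edge with a methyl-bearing arene whose carbon C2 is bonded to Pd5. What else sits on the metal? Pd5 carries triisopropylphosphine through P6. The hydroxyl oxygen O3 gives both electrons to Pd5 and is bonded to B1, which sits in a ring with the glycol oxygens and also holds C4 of the fluorophenyl ring. The drawing marks Pd5 with a positive charge and B1 with a negative charge. C4 already touches Pd5 at the start, though the drawing shows no bond between the two. What kind of step is this? The step is the transmetalation of an aryl boronate to palladium. C4 leaves B1 for Pd5. This is a single step of the cycle, from a complex taken as already formed.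

The forecaster saw a cationic palladium under a strongly donating phosphine and judged the four-coordinate boronate, with electrons pushed into C4-B1 by its oxygens, a good aryl donor. The forecaster took the ring through Pd5, O3, B1 and C4 as pre-organised and reasoned that little reorganisation was needed. The main cost, in that view, was ring strain plus the stretching of C4-B1 while the fluoroaryl ring tilted toward the metal. The para fluorine was thought to trim the nucleophilicity of C4 only a little. The phosphine opposite C4 was judged to weaken the incoming bond from Pd5 to C4 and push the saddle point somewhat later. A neutral trigonal boron held on a neutral diaryl palladium centre led the forecaster to call the step clearly downhill, with a moderate barrier and carbon bridging the metal and boron at the saddle point.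

The potential mimics ωB97M-V with def2-TZVPD.

How far does the new bond travel? Pd5-C4 is 2.37 Å in the starting form, 2.15 Å at the top of the barrier and 2.05 Å in the final form. On the forming bond at the transition state the forecaster offered 2.20 Å, which is 0.05 Å too long. And the old bond? In the starting form C4-B1 is 1.64 Å, at the top of the barrier 2.01 Å. The forecast of 1.85 Å for the breaking bond at the saddle point proved 0.16 Å too short. What shape does the metal take? At the top of the barrier the four atoms on Pd5 pair off, C4 across from P6 and O3 across from C2. How do the angles at Pd5 move? In the starting form the angle C4-Pd5-O3 is 68°, at the top of the barrier 79°, in the final form 89°, and at the top of the barrier the angle P6-Pd5-C4 is 175°, in the final form 178°. What do the bonds that stay on the metal do? Pd5-P6 is 2.25 Å in the starting form, 2.31 Å at the top of the barrier and 2.38 Å in the final form. In the starting form Pd5-C2 is 1.97 Å, at the top of the barrier 1.98 Å, in the final form 1.97 Å. And boron? The total of the angles between the oxygens at B1 moves from 325° through 342° at the top of the barrier to 360°.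

What does the climb cost? The measure is gas-phase electronic energy, from the first minimum, unless noted. The answer is a barrier of 11.9 kcal/mol in electronic energy. A single initial conformer lies behind the barrier. The guess for the barrier in electronic energy, 10.0 kcal/mol, ended up 1.9 kcal/mol too low. Beside it stands 11.0 kcal/mol as the free energy of activation at 298 K (Grimme's treatment of low modes). Where does the step finish? The end minus the start comes to -0.4 kcal/mol in electronic energy, and the two count as level. In free energy at 298 K the end lies at -1.0 kcal/mol against the start. At this level of theory and from this start, the step is less downhill than the forecaster expected.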